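`O=c1o[cH:3][cH:8][c:6](C(F)(F)F)[cH:7]1.CS[C:1]#[CH:5]>>CS[C:1]1=[CH:5][C@H:7]2C(=O)O[C@@H:3]1[CH:8]=[C:6]2C(F)(F)F`

`O=c1o[cH:3][cH:8][c:6](-c2ccccc2)[cH:7]1.CS[C:1]#[CH:5]>>CS[C:1]1=[CH:5][C@@H:7]2C(=O)O[C@H:3]1[CH:8]=[C:6]2c1ccccc1`

One class holds both reactions shown: taken from left to right as drawn, either one is a Diels-Alder reaction of a 2-pyrone with an alkyne.

The single change between the two reactions is the group on C6: a trifluoromethyl group in the trifluoromethyl member, a phenyl group in the phenyl member. The left-hand side of each reaction holds two molecules. One is the pyrone, a six-membered ring made up of the ring oxygen, the carbonyl carbon, C7, C6, C8 and C3. The other is the alkyne, with a methylthio group on C1 and a hydrogen on C5. The right-hand side holds one molecule, a bicyclic lactone. In it, C7 and C3 are the bridgeheads, linked by three bridges of two atoms each: the carbonyl carbon with the ring oxygen, C5 with C1, and C6 with C8. Two bonds form, C7-C5 and C3-C1, and no link between two atoms is gone. C5-C1 changes from a triple to a double bond. C7-C6 and C8-C3 each drop to a single bond, and C6-C8 rises to a double bond. The changed group stands on C6 on both sides of each reaction. C6 is an end of C7-C6 and of C6-C8, and it is an end of neither new bond. It stands next to C7, an end of the new bond C7-C5, and two bonds from C3, an end of the new bond C3-C1.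

Reaction energies are ranked with their signs, the more negative being the lower, and not ranked at 1.0 kcal/mol or less apart; neither the kind of energy nor the level changes: each number is an electronic reaction energy at B3LYP-D3(BJ)/def2-SVP; for both members the reaction energy is taken between the separate, relaxed molecules of the two sides, right-hand side less left-hand side; the structures of reactants and products were optimised once, in the gas phase, and both media use them. The trifluoromethyl member has a reaction energy of -42.3 kcal/mol in the gas phase, the phenyl member one of -40.7 kcal/mol: a difference of 1.6 kcal/mol, and the trifluoromethyl member lies lower. For the reaction energy in a conductor-like polarizable continuum model of acetonitrile the calculation returns -41.2 kcal/mol for the trifluoromethyl member and -39.2 kcal/mol for the phenyl member: the trifluoromethyl member is lower in reaction energy by 2.0 kcal/mol. Subtracting the trifluoromethyl member's reaction energy from the phenyl member's gives the energy of a formal exchange: the phenyl member's reaction forwards, the trifluoromethyl member's backwards. Putting the conductor-like model of acetonitrile in place of the gas phase shifts the trifluoromethyl member's reaction energy by +1.1 kcal/mol and the phenyl member's by +1.5 kcal/mol; with its sign, the difference is +1.6 kcal/mol before and +2.0 kcal/mol after the change, 0.4 kcal/mol apart. From 315 reactions of this class 533 pairs were formed and counted: this change of medium shifts a reaction energy by 2.0 kcal/mol and the difference within a pair by 0.5 kcal/mol, median sizes; in eight pairs out of ten the difference changes by at most 0.9 kcal/mol; ranking is possible in the gas phase for 414 pairs: in the conductor-like model of acetonitrile the ranking comes out the same in 383, opposite in none, too close to call in 31; that count includes this pair. If the pair is a new one of this class, the difference in the conductor-like model of acetonitrile can be put equal to the one in the gas phase, a rule that is off by 0.9 kcal/mol or less eight times out of ten; in 383 of the 414 ranked pairs the lower member stays the same; single reaction energies are shifted at least twice as much, 2.0 kcal/mol against 0.5 kcal/mol in the median; the accuracy of the continuum model is not what these counts test. In this pair the difference changes by 0.4 kcal/mol, within the rule's 0.9 kcal/mol; the ranking is the same both times: the trifluoromethyl member lies lower in the gas phase and in the conductor-like model of acetonitrile.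

How often such an estimate holds was counted on some computed cases of the class; for further cases it may hold less often.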